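Study notes on one step, drawn here so I can read it off again later: `COC(=O)[C:9]1=[C:3](c2ccc(F)cc2)[O:1][C:8](=[O:6])[C:7]1=[O:2]>>COC(=O)[C:9]([C:3](c1ccc(F)cc1)=[O:1])=[C:7]=[O:2].[C-:8]#[O+:6]`.

On first sight of the structures the forecaster reasoned that this ring should lose C8 and its oxygen O6 as a small stable molecule. As drawn, from left to right, this step is a loss of carbon monoxide from a furan-2,3-dione to an alpha-oxoketene.

Reading the drawing for myself. The drawn ring has five atoms. It is closed by O1, C3, C9, C7 and C8. C8 and C7 are neighbouring carbonyl carbons, with O6 on C8 and O2 on C7. C3 carries the fluorophenyl group and C9 carries the ester group. Two bonds break, O1-C8 and C8-C7, and both end at C8, so C8 leaves with O6 as carbon monoxide. O1-C3 rises to a double bond, so O1 ends up as the oxygen of the aryl ketone. C9-C3 drops to a single bond. C7-C9 rises to a double bond, and C7 ends up as the central carbon of the ketene, still holding O2. C8-O6 rises to a triple bond.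

Now the forecaster's line of thought on the cost. The forecaster thought the fluorophenyl group on C3 and the ester on C9 should both help by stabilising the open product. It expected that cutting two bonds in a single transition state would still be the main cost of the step.

On the geometry it expected the two bonds to stretch unequally. The forecaster judged O1-C8 the weaker of the two, and it reasoned that O1 taking on carbonyl character at C3 would pull that bond apart. It expected O1-C8 to have stretched further at the saddle point, with C8-C7 stretched too but trailing. The forecaster pictured a transition state roughly midway along the path, with both bonds lengthened and the carbon monoxide still attached.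

Over to the calculation, beginning with the closed ring. The starting geometry has an O1-C8 distance of 1.39 Å at the reactant end of the path and a C8-C7 distance of 1.54 Å.

The saddle point is a true one, with a single imaginary frequency of 248i cm-1. The optimised structure there has an O1-C8 distance of 2.07 Å at the transition state. The forecast of 2.02 Å for O1-C8 was 0.05 Å too short, which counts as a hit.

The carbon-carbon bond to the departing carbon comes out with a C8-C7 distance of 2.08 Å. The forecast of 1.78 Å for C8-C7 was 0.30 Å too short. Of the stretching of the two breaking bonds in the imaginary mode, C8-C7 makes up 64%.

Next, how far the bonding has gone. The bond orders are of Wiberg's kind, in the IAO basis and the charges are IAO charges, at B3LYP-D3(BJ)/def2-SVP. The two breaking bonds show an O1-C8 bond order of 0.24 at the transition state and a C8-C7 bond order of 0.36. O1-C8 stands at 76% of its change in bond order, and C8-C7 stands at 60% of its change in bond order. The two breaking bonds have made 68% of their change in bond order on average. The blind forecast that the transition state would be central does not hold: the saddle point is late.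

For the sequence, along the path the bonds change in one stage, and along the path O1-C8 changes before C8-C7.

Among the bonds that stay, the transition state carries an O1-C3 bond order of 1.61 at the transition state, a C7-C9 bond order of 1.38 and a C9-C3 bond order of 1.12. The departing fragment has a C8-O6 bond order of 2.40.

Charges shift along the way, from C8 with a charge of 0.47 e at the reactant end of the path to C8 with a charge of 0.27 e at the transition state. The same stretch of path goes from O1 with a charge of -0.31 e at the reactant end of the path to O1 with a charge of -0.40 e at the transition state.

Last come the energies. What follows is free energy (low modes after Grimme, 1 atm) at B3LYP-D3(BJ)/def2-TZVP on geometries from B3LYP-D3(BJ)/def2-SVP in the gas phase wherever nothing else is named, with each barrier counted from the minimum at the reactant end of the path. The two ends of the path are separated by a reaction energy of 5.4 kcal/mol in free energy (low modes after Grimme, 1 atm) between the minima at the two ends of the path at B3LYP-D3(BJ)/def2-TZVP//B3LYP-D3(BJ)/def2-SVP in the gas phase.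

For the climb itself the calculation gives a barrier in free energy (low modes after Grimme, 1 atm) above the minimum at the reactant end of the path at B3LYP-D3(BJ)/def2-TZVP//B3LYP-D3(BJ)/def2-SVP in the gas phase that comes to 23.0 kcal/mol. The blind forecast of 31.0 kcal/mol for the barrier in free energy (low modes after Grimme, 1 atm) above the minimum at the reactant end of the path at B3LYP-D3(BJ)/def2-TZVP//B3LYP-D3(BJ)/def2-SVP in the gas phase was 8.0 kcal/mol too high.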